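The amine borane `C1CC([NH2+:7][BH3-:6])C1` carries a cyclobutyl ring on N7, and N7 also bears H7, one further hydrogen and B6. The drawing gives N7 a formal positive charge and B6 a formal negative charge, and B6 bears H6 and two further hydrogens. The imine `C/[CH:8]=[N:5]/C` has C8 and N5 joined by a double bond, with a methyl group and a hydrogen on C8 and a methyl group on N5. The reaction as drawn is `C1CC([NH2+:7][BH3-:6])C1.C/[CH:8]=[N:5]/C>>C1CC([NH:7][BH2:6])C1.C[CH2:8][NH:5]C`. As drawn, from left to right, this step is a transfer of two hydrogens from an amine borane to an imine. On the amine borane, H7-N7 and B6-H6 break, so one hydrogen leaves each of the adjacent atoms N7 and B6. On the imine, H7-N5 and H6-C8 form, so the hydrogen from nitrogen ends on nitrogen and the hydrogen from boron ends on carbon. C8-N5 drops to a single bond. In `C[CH2:8][NH:5]C`, C8 now bears two hydrogens and N5 bears the former H7. In `[BH2:6][NH:7]C1CCC1`, N7 bears one hydrogen, B6 bears two, and neither atom has a formal charge. In this class two molecules meet at the saddle point; level, geometries and harmonic frequencies: B3LYP-D3(BJ)/def2-SVP; ideal gases, 298.15 K, 1 atm each; barriers count from the separated molecules. A Gibbs free energy of activation adds to the electronic barrier the changes in zero-point energy, thermal enthalpy and, times minus the temperature, entropy. +10.3 kcal/mol: that is the correction of this step, whose barrier is 6.3 kcal/mol in electronic energy and 16.6 kcal/mol in free energy. Two molecules become one unit at the saddle point, so free motion turns into vibration: the entropy term alone comes to +12.8 kcal/mol. 84 steps of the class are counted: their median correction is +10.3 kcal/mol, and four of five run from +9.1 kcal/mol to +11.7 kcal/mol; this step's correction lies inside that range. The rule to carry over: electronic barrier plus 10.3 kcal/mol gives the barrier in free energy, within 1.4 kcal/mol for at least four in five counted steps. Applied here the rule yields 16.6 kcal/mol, the calculation 16.6 kcal/mol; that leaves 0.0 kcal/mol, which is inside the margin. With the geometries unchanged, a better level, ωB97M-V/def2-TZVP, gives this step an electronic barrier of 14.3 kcal/mol.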